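`FC(F)(F)[C:5]#[N+:9][O-:6].COC[C:8](C)=[S:3]>>COC[C@@:8]1(C)[O:6][N:9]=[C:5](C(F)(F)F)[S:3]1`

`C=C[C:5]#[N+:9][O-:6].COC[C:8](C)=[S:3]>>C=C[C:5]1=[N:9][O:6][C@:8](C)(COC)[S:3]1`

One class holds both reactions shown: taken from left to right as drawn, either one is a 1,3-dipolar cycloaddition of a nitrile oxide to a thiocarbonyl group.

The single change between the two structures is one group: a trifluoromethyl group in the trifluoromethyl member, a vinyl group in the vinyl member. The left-hand side of each reaction holds two separate molecules. One is the nitrile oxide, a chain of C5, N9 and O6 with a positive formal charge on N9 and a negative formal charge on O6. The other, identical in both members, is the thiocarbonyl partner, in which C8 carries a methyl group and a methoxymethyl group and is double-bonded to S3. The right-hand side of each reaction holds one uncharged molecule with a five-membered ring, running S3, C5, N9, O6, C8 and back to S3. Two bonds are new in both members: C5-S3 and O6-C8, which close the ring. Neither member loses a bond outright. C5-N9, triple on the left-hand side, is double on the right-hand side, and S3-C8 drops to a single bond. The changed group is bonded directly to C5, one of the atoms whose bonds change. On the right-hand side it stands on that same atom, the ring carbon between N9 and S3.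

Neither kind of energy has structures of its own: structures and harmonic frequencies are those of B3LYP-D3(BJ)/def2-SVP; neither the level nor the medium changes: each number is a reaction energy at B3LYP-D3(BJ)/def2-SVP in the gas phase; two reaction energies within 1.0 kcal/mol of each other are too close to call; otherwise the more negative one is named as the lower; both reaction energies are defined alike: the difference between the separate, relaxed molecules of the two sides, with the left-hand side subtracted; each free energy is that of ideal gases at 1 atm and 298.15 K; two molecules end as one in both reactions: translation and rotation are given up for vibration, a loss of entropy that the free energy counts and the electronic energy does not.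

The trifluoromethyl member has a reaction energy of -45.7 kcal/mol in electronic energy, the vinyl member one of -42.1 kcal/mol: a difference of 3.6 kcal/mol, and the trifluoromethyl member lies lower.

Taken in free energy, the reaction energy is -27.6 kcal/mol in the trifluoromethyl member's case and -25.0 kcal/mol in the vinyl member's: the trifluoromethyl member is lower in reaction energy by 2.6 kcal/mol.

Subtracting the trifluoromethyl member's reaction energy from the vinyl member's gives the energy of a formal exchange: the vinyl member's reaction forwards, the trifluoromethyl member's backwards.

As the kind of energy changes, the trifluoromethyl member's reaction energy shifts by +18.1 kcal/mol, the vinyl member's by +17.1 kcal/mol; the difference was +3.6 kcal/mol and becomes +2.6 kcal/mol: a change of 1.0 kcal/mol.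

For 83 pairs from 59 reactions of the class, by size, reaction energies shift by 16.4 kcal/mol in the median and differences change by 0.8 kcal/mol; eight in ten differences change by no more than 1.0 kcal/mol; for the 55 pairs that can be ranked in electronic energy, the ranking in free energy is the same in 53, reversed in none and too close to call in 2; that count includes this pair.

In the case of one more pair from this class, no correction is applied: the difference in electronic energy is taken over in free energy, and eight times out of ten that misses by 1.0 kcal/mol or less; of the 55 ranked pairs the ranking survives in 53; single reaction energies are shifted at least twice as much, 16.4 kcal/mol against 0.8 kcal/mol in the median; the counts compare one setting with the other and give no verdict on the harmonic treatment.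

Held against that rule, this pair's difference changes by 1.0 kcal/mol, within the rule's 1.0 kcal/mol; in electronic energy as in free energy, the lower reaction energy belongs to the trifluoromethyl member.

How often such an estimate holds was counted on some computed cases of the class; for further cases it may hold less often.

B3LYP-D3(BJ)/def2-SVP puts the electronic reaction energies too high: on the same geometries ωB97M-V/def2-TZVP gives -53.3 kcal/mol for the trifluoromethyl member and -49.6 kcal/mol for the vinyl member.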